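The bonds to be made and broken carry their atom labels in the reaction as drawn: `C/[CH:2]=[CH:10]\OC(F)(F)F.N#Cc1cccc([C:6](=[O:4])[O:3][OH:8])c1>>C[C@@H:2]1[C@H:10](OC(F)(F)F)[O:8]1.N#Cc1cccc([C:6]([OH:4])=[O:3])c1`. The step drawn here, read from left to right, is an epoxidation of an alkene by a peracid (the Prilezhaev reaction). Three bonds form, C2-O8, C10-O8 and H8-O4, and two break, O8-H8 and O8-O3. Neither reactant carries a formal charge. The alkene `C/[CH:2]=[CH:10]\OC(F)(F)F` supplies C2 and C10, which are joined by a double bond. C2 bears a methyl group and one hydrogen; C10 bears one hydrogen and the oxygen of a trifluoromethoxy group. As drawn, the methyl group and that oxygen stand on the same side of the double bond. The peracid `N#Cc1cccc([C:6](=[O:4])[O:3][OH:8])c1` supplies the other named atoms. C6 is attached to a benzene ring and carries O4 through a double bond and O3 through a single bond; O3 is joined to O8, and O8 bears H8. A cyano group stands meta to C6 on the benzene ring, and neither that group nor the ring has a bond among those that change. The bond C2-C10 drops to a single bond, O3-C6 rises to a double bond, and C6-O4 drops to a single bond. New in `C[C@H:2]1[O:8][C@H:10]1OC(F)(F)F` is a three-membered ring of C2, C10 and O8, with the methyl group on C2 and the trifluoromethoxy group on C10. New in `N#Cc1cccc([C:6](=[O:3])[OH:4])c1` is the carboxylic acid group, in which O4 bears the former H8 and O3 is the carbonyl oxygen. Gas phase, electronic energies, barriers from the separated molecules; the geometries come from B3LYP-D3(BJ)/def2-SVP. 26.3 kcal/mol at M06-2X/def2-TZVP, 21.9 kcal/mol at ωB97M-V/def2-TZVP: this step's barrier moves by -4.4 kcal/mol between the two. Among the 176 steps of its class computed alike the median move is -3.9 kcal/mol; between -4.4 kcal/mol and -3.1 kcal/mol lie eight of ten: this step lies at the lower edge of that span. Add the class's median to a barrier at M06-2X/def2-TZVP: in eight of ten or more of these steps the sum lay within 0.8 kcal/mol of the barrier at ωB97M-V/def2-TZVP; on a next step of the class allow for as much. For this step the sum is 22.4 kcal/mol and the barrier at ωB97M-V/def2-TZVP 21.9 kcal/mol: 0.5 kcal/mol apart, within the allowance; with nothing added the two barriers lie 4.4 kcal/mol apart; this step is one of the 176 steps counted.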